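Both reactions use the same alkyne, `C#CC`, and in both the partner carries a sulfur with a hydroxyl group on it. The bonds that change are the same too, as drawn for the cyclopropyl member: `C[C:1]#[CH:6].C1CC1[S:5][OH:9]>>C/[CH:1]=[CH:6]/[S@:5](C1CC1)=[O:9]`. Two bonds form and one breaks in the same step: C1-H9 forms, C6-S5 forms and O9-H9 breaks. C1-C6, the triple bond of the alkyne, is drawn as a double bond in the product, with the methyl group on C1 and the sulfur on C6. O9 stays on S5, and S5-O9 goes from a single bond to a double bond as drawn.

What differs is one group, the ring on the sulfur. The cyclopropyl member has a three-membered carbon ring, `[OH:9][S:5]C1CC1`, and the cyclobutyl member a four-membered one, `[OH:9][S:5]C1CCC1`. This ring is bonded directly to S5, a reacting atom that takes on the new bond to C6. H9 sits on O9, the neighbour of S5, one atom further from the ring.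

The questions are plain ones for anybody choosing between these two rings. How high is the barrier with each? How far has C6-S5, right beside the ring, come at the transition state? And how far has the hydrogen travelled from O9 towards C1?

Start with the barrier. What follows is electronic energy at ωB97M-V/def2-TZVP on geometries from B3LYP-D3(BJ)/def2-SVP in the gas phase, with each barrier counted from the separated molecules, wherever nothing else is named. Going from the cyclopropyl member to the cyclobutyl member lowers the barrier in electronic energy above the separated molecules at ωB97M-V/def2-TZVP//B3LYP-D3(BJ)/def2-SVP in the gas phase by 2.0 kcal/mol, from 19.0 kcal/mol to 17.0 kcal/mol.

Now to the transition state of each member, bond by bond. By bond order is meant the Wiberg bond order in the IAO basis, at B3LYP-D3(BJ)/def2-SVP. As for where it stands on the path, the transition state is early in both members. Take C6-S5, the bond on the ring's own sulfur, then C1-H9 and O9-H9: the two members are about the same in the C1-H9 distance, the C6-S5 distance, the O9-H9 distance, the share of its change in bond order that C1-H9 has made, the share of its change in bond order that C6-S5 has made and the share of its change in bond order that O9-H9 has made, all at the transition state.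

How does the hydrogen share out between its old bond and its new one within each member? O9-H9 and C1-H9 are about equally far along at the transition state of the cyclopropyl member, and at the transition state of the cyclobutyl member, O9-H9 and C1-H9 are about equally far along.

Where does each reaction end up, once the alkene stands? The reaction energy in electronic energy between the separate, relaxed molecules of the two sides at ωB97M-V/def2-TZVP//B3LYP-D3(BJ)/def2-SVP in the gas phase for the cyclobutyl member, -30.4 kcal/mol, is lower than that for the cyclopropyl member, -29.3 kcal/mol.

And the barriers from the calculation behind the geometries? The barrier in electronic energy above the separated molecules at B3LYP-D3(BJ)/def2-SVP in the gas phase for the cyclopropyl member, 11.8 kcal/mol, and that for the cyclobutyl member, 11.2 kcal/mol, are about the same.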